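What stands next to the bonds that change? The drawing has to answer that before any energy is quoted: `C[C:9]1=[CH:3][CH2:5][S:7](=O)(=O)[CH2:10][CH:6]=[C:1]1C=O>>C/[C:9]([CH:3]=[CH2:5])=[C:1](\C=O)[CH:6]=[CH2:10].O=[S:7]=O`. The reactant is a seven-membered ring. S7 carries two oxygen atoms and is bonded to two methylene carbons, C5 and C10. C5 is joined to C3, and C3 is double-bonded to C9, which bears a methyl group. C10 is joined to C6, and C6 is double-bonded to C1, which bears the formyl group. C9 and C1 are neighbours in the ring, so the methyl and formyl groups stand on adjacent carbons. Which bonds must change? C5-S7 and C10-S7 break. C5-C3, C9-C1 and C6-C10 each rise to a double bond. C3-C9 and C1-C6 each drop to a single bond.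

As drawn, from left to right, this step is a cheletropic loss of sulfur dioxide from a 2,7-dihydrothiepine 1,1-dioxide to a hexa-1,3,5-triene whose middle double bond is cis along the chain. In the triene that forms, the chain runs cis through the middle double bond, so the two other groups on that bond, one of them a methyl group, stand cis to each other; whether the bond is labelled E or Z depends only on the priority ranks of its groups.

How high is the barrier, and how much of that number belongs to the level that produced it? The saddle point and the minima on both sides were optimised at B3LYP-D3(BJ)/def2-SVP, and each other level here is a single point on those geometries. Barriers are counted from the reactant at its lowest located minimum; unless something else is named they are given in electronic energy, in the gas phase, at B3LYP-D3(BJ)/def2-SVP. The calculation gives a 22.3 kcal/mol barrier in electronic energy above the reactant at its lowest located minimum at B3LYP-D3(BJ)/def2-SVP in the gas phase. For the reaction as a whole, the same level has an 18.0 kcal/mol reaction energy in electronic energy between the separate, relaxed molecules of the two sides at B3LYP-D3(BJ)/def2-SVP in the gas phase.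

A careful reader now asks what each further level does to these two numbers. Start with the name that lacks the correction term. On those geometries the next figure is a 20.8 kcal/mol barrier in electronic energy above the reactant at its lowest located minimum at B3LYP/def2-SVP//B3LYP-D3(BJ)/def2-SVP in the gas phase. For the reaction those geometries yield a 9.3 kcal/mol reaction energy in electronic energy between the separate, relaxed molecules of the two sides at B3LYP/def2-SVP//B3LYP-D3(BJ)/def2-SVP in the gas phase. In electronic energy in the gas phase, the change from B3LYP-D3(BJ)/def2-SVP to B3LYP/def2-SVP//B3LYP-D3(BJ)/def2-SVP lowers the barrier, counted from the reactant at its lowest located minimum, by 1.5 kcal/mol.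

What happens if the correction stays and the basis set is exchanged? On the same geometries the calculation has a 24.7 kcal/mol barrier in electronic energy above the reactant at its lowest located minimum at B3LYP-D3(BJ)/6-31G(d)//B3LYP-D3(BJ)/def2-SVP in the gas phase. Its figure for the reaction is a 21.0 kcal/mol reaction energy in electronic energy between the separate, relaxed molecules of the two sides at B3LYP-D3(BJ)/6-31G(d)//B3LYP-D3(BJ)/def2-SVP in the gas phase. In electronic energy in the gas phase, the change from B3LYP-D3(BJ)/def2-SVP to B3LYP-D3(BJ)/6-31G(d)//B3LYP-D3(BJ)/def2-SVP raises the barrier, counted from the reactant at its lowest located minimum, by 2.4 kcal/mol.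

And what if functional and basis set are both exchanged? There are two such cases to check. Here the calculation arrives at a 33.1 kcal/mol barrier in electronic energy above the reactant at its lowest located minimum at M06-2X/6-311+G(d,p)//B3LYP-D3(BJ)/def2-SVP in the gas phase. The reaction stands at a 23.6 kcal/mol reaction energy in electronic energy between the separate, relaxed molecules of the two sides at M06-2X/6-311+G(d,p)//B3LYP-D3(BJ)/def2-SVP in the gas phase. In electronic energy in the gas phase, the change from B3LYP-D3(BJ)/def2-SVP to M06-2X/6-311+G(d,p)//B3LYP-D3(BJ)/def2-SVP raises the barrier, counted from the reactant at its lowest located minimum, by 10.8 kcal/mol.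

The remaining question concerns the second of the two cases. On the same geometries it returns a 39.5 kcal/mol barrier in electronic energy above the reactant at its lowest located minimum at ωB97M-V/def2-TZVP//B3LYP-D3(BJ)/def2-SVP in the gas phase. For the reaction those geometries yield a 26.4 kcal/mol reaction energy in electronic energy between the separate, relaxed molecules of the two sides at ωB97M-V/def2-TZVP//B3LYP-D3(BJ)/def2-SVP in the gas phase. In electronic energy in the gas phase, the change from B3LYP-D3(BJ)/def2-SVP to ωB97M-V/def2-TZVP//B3LYP-D3(BJ)/def2-SVP raises the barrier, counted from the reactant at its lowest located minimum, by 17.2 kcal/mol.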